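The bonds to be made in `N#C[C:1]#[N+:2][O-:4].CC[C:6]#[C:5]C(=O)OC>>CC[c:6]1[c:1](C#N)[n:2][o:4][c:5]1C(=O)OC` are C1-C6 and O4-C5. Of the bonds already present, C1-N2 and C6-C5 each drop from a triple to a double bond.

The step drawn here, read from left to right, is a 1,3-dipolar cycloaddition of a nitrile oxide to an alkyne.

What are the two molecules on the left? The first, `N#C[C:1]#[N+:2][O-:4]`, is the nitrile oxide: C1 is triple-bonded to N2, N2 bears a formal positive charge, and O4, bonded to N2, bears a formal negative charge. The second, `CC[C:6]#[C:5]C(=O)OC`, is the alkyne, with C6 and C5 as its triple-bonded carbons.

What sits at these atoms? C1 carries a cyano group. C5 carries a methyl ester group, attached through its carbonyl carbon, and C6 carries an ethyl group.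

What stands on the right? The one product, `CC[c:6]1[c:1](C#N)[n:2][o:4][c:5]1C(=O)OC`, is an isoxazole, a ring of five atoms. C1-C6 joins the carbon with the cyano group to the carbon with the ethyl group, and O4-C5 joins the oxygen to the carbon with the ester group. No pair of labelled atoms bonded on the left comes apart on the right. The formal charges on N2 and O4 are gone on this side.

The energies are electronic, in the gas phase; by reaction energy is meant the difference between the separate, relaxed molecules of the two sides; both levels are run on one set of geometries, from B3LYP-D3(BJ)/def2-SVP.

For this step the calculation gives a reaction energy of -73.3 kcal/mol at B3LYP/def2-SVP and of -80.6 kcal/mol at B3LYP-D3(BJ)/def2-SVP; that is a shift of -7.3 kcal/mol.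

Over 231 counted steps of this class, the median shift is -7.0 kcal/mol and eight of ten fall between -8.5 kcal/mol and -5.4 kcal/mol; this step is among those counted and lies inside that span.

As to a further step of the class, the estimate of the reaction energy at B3LYP-D3(BJ)/def2-SVP is the value at B3LYP/def2-SVP less 7.0 kcal/mol, with a margin of 1.6 kcal/mol (how far that span reaches from its median); such a margin covers the move from one level to the other and says nothing of the error left at the second.

On this step: -73.3 kcal/mol less 7.0 kcal/mol gives -80.3 kcal/mol; the value computed at B3LYP-D3(BJ)/def2-SVP is -80.6 kcal/mol; the two values lie 0.3 kcal/mol apart, inside the margin.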